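`C=[C-:1][N+:3]([C:2]#N)=[CH2:9]`

As drawn, C1 carries a terminal methylene through a double bond, N3 carries a cyano group through its carbon C2 and a methylene end, C9, through a double bond, and C1 and N3 are bonded to each other: `C=[C-:1][N+:3]([C:2]#N)=[CH2:9]>>C=[C:1]([C:2]#N)[N:3]=[CH2:9]`. What changes in this step is this: a carbon-carbon bond forms and a carbon-nitrogen bond breaks; the class of this step holds steps that start from one molecule, taken from a public data set and computed anew, that share one pattern of such changes with it. In the steps of one class the same bonds change and the same ones share an atom; the members have at most 10 non-hydrogen atoms. The reactant, `C=[C-:1][N+:3](=[CH2:9])[C:2]#N`, is an open-chain molecule of six non-hydrogen atoms with no ring in it. It holds two formal charges on neighbouring atoms: a minus charge on C1 and a plus charge on N3. C1 has two neighbours, the terminal methylene carbon and N3, and it bears no hydrogen. N3 has three neighbours, C1, C2 and C9. The cyano group changes its seat from the nitrogen to the carbon next door. The C1-C2 bond forms and the N3-C2 bond breaks. The product, `[CH2:9]=[N:3][C:1](=C)[C:2]#N`, is an isomer of the reactant and has no formal charges: its new bond puts the cyano group on C1, which now bears the terminal methylene, C2 and N3, while N3 now bears just C1 and C9 as an imine nitrogen. Counted from the minimum at the reactant end of the path: electronic energies, gas phase, geometries from B3LYP-D3(BJ)/def2-SVP throughout. Between M06-2X/def2-TZVP and ωB97M-V/def2-TZVP this step's barrier moves by +1.1 kcal/mol: from 21.5 kcal/mol to 22.6 kcal/mol. That move has a median of -0.4 kcal/mol in its class (155 steps computed alike) and runs from -1.3 kcal/mol to +1.2 kcal/mol in eight of ten: this step lies inside that span. A small median move, -0.4 kcal/mol: the allowance is what to mind; take the barrier at M06-2X/def2-TZVP of a next step computed alike and add the median of its class; the barrier at ωB97M-V/def2-TZVP should lie within 1.6 kcal/mol of that: of the steps counted, eight of ten or more bear that out. Taken as it is, this step's barrier at M06-2X/def2-TZVP misses the one at ωB97M-V/def2-TZVP by 1.1 kcal/mol; once the median is added the distance is 1.5 kcal/mol (the sum: 21.1 kcal/mol): within the allowance; for this one step adding the median widens the miss. The 155 steps counted include this step.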